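`C[O:1][CH:4](O)/[CH:3]=[C:7](\C)N`

C7-O1 is the bond to be made and C4-O1 the bond to be broken in `C[O:1][CH:4](O)/[CH:3]=[C:7](\C)N>>C[O:1][C:7](C)(N)/[CH:3]=[CH:4]/O`. The bonds that change in this step: a carbon-oxygen bond forms, a carbon-oxygen bond breaks, a carbon-carbon single bond becomes a double bond and a carbon-carbon double bond becomes a single bond; the members of its class, steps that start from one molecule, drawn from two public data sets and recomputed here, share this pattern. For the class it counts which bonds change and which of them share an atom, nothing else in the molecule; no member has more than 10 non-hydrogen atoms.

What is the reactant? It is an open chain of four carbons with one carbon-carbon double bond, C7-C3, and eight non-hydrogen atoms in all: five carbons, two oxygens and one nitrogen. C4, at one end of the chain, is a saturated carbon. Beyond C3 it bears a hydrogen, a hydroxyl group and the methoxy group, whose oxygen is O1. C3 bears a single hydrogen. C7 carries a methyl group and an amino group, and no hydrogen.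

What happens along the chain? O1 passes with its methyl group from C4 to C7, across C3, which lies between them. C7-C3 drops to a single bond, and C4-C3 rises to a double bond. At the saddle point the reacting atoms O1, C4, C3 and C7 form a ring of four atoms.

What is new in the product? C7 is now a saturated carbon bearing the methoxy group beside its amino and methyl groups, and the double bond stands between C3 and C4, with the hydroxyl group and a hydrogen on C4.

Barriers from the minimum at the reactant end of the path, in electronic energy, in the gas phase, on geometries optimised at B3LYP-D3(BJ)/def2-SVP. Between B3LYP-D3(BJ)/def2-SVP and ωB97M-V/def2-TZVP this step's barrier moves by +4.5 kcal/mol: from 48.2 kcal/mol to 52.7 kcal/mol. Its class, 302 steps computed alike, has a median of +0.7 kcal/mol for that change, with eight of ten from -1.5 kcal/mol to +4.4 kcal/mol: this step lies over the upper end of that span. A median move of +0.7 kcal/mol is less than the scatter around it: the allowance counts for more than the median; take the barrier at B3LYP-D3(BJ)/def2-SVP of a next step computed alike and add the median of its class; the barrier at ωB97M-V/def2-TZVP should lie within 3.7 kcal/mol of that: of the steps counted, eight of ten or more bear that out. This step itself: 48.2 kcal/mol at B3LYP-D3(BJ)/def2-SVP against 52.7 kcal/mol at ωB97M-V/def2-TZVP, 4.5 kcal/mol apart; with the median added 48.9 kcal/mol, 3.8 kcal/mol apart: outside the allowance. This step belongs to the 302 steps counted.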